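`Cl[C:5]([CH:9]=[CH2:3])=[CH2:7].O=C1OC[CH:4]=[CH:2]1`

Student: How high is the barrier when these two molecules join into the fused bicycle, and what does the saddle point look like?

Tutor: Let me begin where a forecaster who saw only the drawings began. The forecaster pictured a cycloaddition in which both new carbon-carbon bonds are made within one saddle point. The forecaster reasoned that the carbonyl group of the lactone draws electron density out of the ring double bond, so that the carbon remote from the carbonyl, C4, should be the more depleted of the two. The forecaster thought that the chlorine on C5 would polarise the four-carbon pi system toward the neighbouring end, C7. From this it expected the contact of C7 with C4 to be the stronger one and that this bond would be the shorter of the two at the saddle point. The forecaster judged both molecules to be sluggish, and it thought that the entropy cost of bringing two molecules together would add to the barrier in free energy. The forecaster concluded that the two lengths it had in mind would place the transition state midway along the path, which it called central.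

Now the structures and their names: partner A is `[CH2:3]=[CH:9][C:5](=[CH2:7])Cl`, which bears C3, C5, C7 and C9, and partner B is `O=C1[CH:2]=[CH:4]CO1`, which bears C2 and C4. As drawn, C3 and C7 are the two methylene ends of the four-carbon chain, and C2 and C4 are the two carbons of the double bond in the five-membered lactone ring. C3-C2 forms and C7-C4 forms. C9-C5 rises to a double bond, whereas C3-C9, C5-C7 and C2-C4 each drop to a single bond. At the transition state the reacting atoms make a ring of six, and the approach followed is the exo one. The search along the path says that the path has a single stage.

Take the geometry of the saddle point one bond at a time. The optimised structure has C3-C2 measuring 2.36 Å at the transition state. For this contact, the forecast of 2.40 Å for C3-C2 is 0.04 Å longer than the calculated value and counts as a hit. Across the ring the calculation finds C7-C4 measuring 2.16 Å. The forecast of 2.12 Å for C7-C4 is 0.04 Å shorter than the calculated value and counts as a hit.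

How high is the climb? A word on conventions is needed here: what follows is free energy (harmonic, 1 M) at ωB97M-V/def2-TZVP on geometries from B3LYP-D3(BJ)/def2-SVP in the gas phase wherever nothing else is named, with each barrier counted from the separated molecules. With that settled, the two molecules face a 33.3 kcal/mol barrier in free energy (harmonic, 1 M) above the separated molecules at ωB97M-V/def2-TZVP//B3LYP-D3(BJ)/def2-SVP in the gas phase. Set against this number, the blind forecast of 29.0 kcal/mol for the barrier in free energy (harmonic, 1 M) above the separated molecules at ωB97M-V/def2-TZVP//B3LYP-D3(BJ)/def2-SVP in the gas phase lies 4.3 kcal/mol under the calculated value.

What remains is how far the bonding has come at the top. To read the next figures you need to know that the charges are IAO charges and the bond orders are of Wiberg's kind, in the IAO basis, at B3LYP-D3(BJ)/def2-SVP. By that measure, C3-C2 has made 29% of its change in bond order at the transition state, and C7-C4 has made 40% of its change in bond order. On average the two forming bonds stand at 35% of their change in bond order. As to where the saddle point stands on the path, the blind forecast that the transition state would be central does not hold: the transition state is early.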